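Notes to self, starting from the drawing: `CCOc1cc[n:4]cc1.C[C:1]1(C(F)(F)F)[O:9][O:2]1>>CCOc1cc[n+:4]([O-:9])cc1.C[C:1](C(F)(F)F)=[O:2]`. On the left, N4 is an uncharged ring nitrogen bonded to two ring carbons that each carry a hydrogen, and an ethoxy group sits on the ring carbon opposite it. At the other reacting end, C1 holds a methyl group and a trifluoromethyl group beside its two oxygens, O9 and O2. The step drawn here, read from left to right, is an oxidation of a pyridine at nitrogen to its N-oxide by a dioxirane. Now molecule by molecule. `CCOc1cc[n:4]cc1` is a six-membered ring of five carbons and one nitrogen. `C[C:1]1(C(F)(F)F)[O:9][O:2]1` is a three-membered ring of one carbon and two oxygens. On the right, `CCOc1cc[n+:4]([O-:9])cc1` has the six-membered ring of the pyridine with an oxygen on its nitrogen, and `C[C:1](=[O:2])C(F)(F)F` is an open-chain ketone with a methyl group and a trifluoromethyl group on its carbonyl carbon. The new bond on the product side is N4-O9. O9-O2 breaks and O9-C1 breaks, and O9 passes from the three-membered ring to N4. O2-C1 rises to a double bond, which makes O2 the carbonyl oxygen of the ketone and leaves C1 with three neighbours: the methyl carbon, the trifluoromethyl carbon and O2. In the product O9 has N4 as its one neighbour. N4 bears a formal plus charge and O9 a formal minus charge there, while every atom on the left is drawn uncharged. A reaction energy is the difference between the separate, relaxed molecules of the two sides; both levels are run on one set of geometries, from B3LYP-D3(BJ)/def2-SVP; the comparison is of electronic energies in the gas phase. At B3LYP/def2-SVP this step's reaction energy is -31.1 kcal/mol; at B3LYP-D3(BJ)/def2-SVP it is -31.3 kcal/mol, a shift of -0.2 kcal/mol. Over 36 counted steps of this class, shifts run from -1.3 kcal/mol to -0.3 kcal/mol in eight cases of ten, with a median of -0.7 kcal/mol; this step is among those counted and lies over that span. With a further step of this class in hand, the reaction energy at B3LYP-D3(BJ)/def2-SVP is estimated as the one at B3LYP/def2-SVP less 0.7 kcal/mol, give or take 0.6 kcal/mol, that span's farthest reach from its median; the margin is on the shift between the two levels alone, not on how accurate either level is; the margin, 0.6 kcal/mol, is more than half of the median's 0.7 kcal/mol: the rule tells which way the reaction energy shifts rather than by how much. Worked on this step, -31.1 kcal/mol less 0.7 kcal/mol makes -31.8 kcal/mol; the calculation at B3LYP-D3(BJ)/def2-SVP has -31.3 kcal/mol, 0.5 kcal/mol away, inside the margin; taken over unchanged, the value at B3LYP/def2-SVP would lie 0.2 kcal/mol from the one at B3LYP-D3(BJ)/def2-SVP: closer than the rule's estimate; a step beyond the span's end nearer the median can still lie inside the margin, which is the span's longer side.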